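`COC(=O)C[C:3]#[N+:7][S-:8].CO[CH:9]=[CH2:6]>>COC(=O)C[C:3]1=[N:7][S:8][C@@H:9](OC)[CH2:6]1`

`Fc1ccccc1[C:3]#[N+:7][S-:8].CO[CH:9]=[CH2:6]>>CO[C@@H:9]1[S:8][N:7]=[C:3](c2ccccc2F)[CH2:6]1`

The two reactions drawn here belong to one class: read from left to right, each is a 1,3-dipolar cycloaddition of a nitrile sulfide to an alkene.

The alkene is the same in both reactions: C9 carries a methoxy group, and C6 is a terminal methylene carbon joined to C9 by a double bond. The nitrile sulfide unit is also shared: C3 is triply bonded to N7, which bears the positive formal charge, and N7 is bonded to S8, which bears the negative one. In both reactions two bonds form, C3-C6 and S8-C9, and none is drawn as breaking outright. The C6-C9 bond drops to a single bond, and the C3-N7 triple bond becomes a double bond. The one group that is changed sits on C3, an atom that gains a bond. In the (methoxycarbonyl)methyl member, C3 carries a methylene carbon bearing a methyl ester group. In the 2-fluorophenyl member, C3 carries a phenyl ring directly, with fluorine on the ring carbon adjacent to the point of attachment. Each product is a neutral five-membered ring. Its ring atoms are C3, N7, S8, C9 and C6. C3 keeps the changed group, C9 keeps the methoxy group and is bonded to S8, and C6 is a ring methylene between C3 and C9.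

One set of geometries, from B3LYP-D3(BJ)/def2-SVP, serves both kinds of energy, and the harmonic frequencies come from there too; the barriers are given at B3LYP-D3(BJ)/def2-SVP, in the gas phase, all of them; for either member a barrier is the height above the separated molecules; at 1.0 kcal/mol or less a gap counts as too close to call; for the free energies every molecule counts as an ideal gas at 1 atm and 298.15 K; two freely moving molecules have become one body at the saddle point, which trades translation and rotation for vibration, and the free energy counts this trade where the electronic energy does not.

The (methoxycarbonyl)methyl member's barrier stands at 2.1 kcal/mol and the 2-fluorophenyl member's at 4.4 kcal/mol in electronic energy: the two lie 2.3 kcal/mol apart, and the (methoxycarbonyl)methyl member has the lower barrier.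

The (methoxycarbonyl)methyl member comes to a barrier of 14.9 kcal/mol in free energy, the 2-fluorophenyl member to one of 16.9 kcal/mol; the gap is 2.0 kcal/mol, and the lower barrier is the (methoxycarbonyl)methyl member's.

From electronic energy to free energy the (methoxycarbonyl)methyl member's barrier moves by +12.8 kcal/mol and the 2-fluorophenyl member's by +12.5 kcal/mol; the 2-fluorophenyl member's barrier less the (methoxycarbonyl)methyl member's makes a gap of +2.3 kcal/mol before the change and of +2.0 kcal/mol after, a move of 0.3 kcal/mol.

For the 522 pairs counted in this class, which 364 reactions make up, a gap moves by 0.5 kcal/mol in the median where a barrier moves by 13.0 kcal/mol (sizes alone), and by 1.0 kcal/mol or less in eight pairs of ten; of the 284 pairs whose gap is called in electronic energy, the order in free energy is the same in 229, the reverse in 1 and too close to call in 54; this pair is one of those counted.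

When a further pair of the class is taken up, the gap in free energy is usually found within 1.0 kcal/mol of the gap in electronic energy; a single barrier is another matter: its median move, 13.0 kcal/mol, is at least twice the gap's, 0.5 kcal/mol; these numbers leave aside how near the harmonic treatment comes to the truth.

Here the gap moves by 0.3 kcal/mol, which is within the allowance of 1.0 kcal/mol; the order of the two holds, with the (methoxycarbonyl)methyl member the lower in electronic energy as in free energy.

How often such an estimate holds was counted on some computed cases of the class; for further cases it may hold less often.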